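How do I read this step, `C[C:8]#[N+:2][C-:9](c1ccccc1Cl)[CH:10]=[C:6](C)[CH3:3]>>C/[CH:8]=[N:2]/[C:9](c1ccccc1Cl)=[CH:10]\[C:6](C)=[CH2:3]`: which bonds have to be made and broken, and what does each reacting atom carry?

H3-C8 has to form and H3-C3 has to break, and these are the only two bonds to hydrogen that change: one hydrogen, H3, leaves one carbon for another. As drawn, from left to right, this step is a [1,6] shift of hydrogen from a methyl group, cis to the dipole on the far carbon of the vinyl group, to the nitrile carbon of a C-vinyl nitrile ylide, giving a 2-azatriene. Start at the receiving end of the reactant. C8 carries a methyl group and a triple bond to N2, and N2 carries the formal positive charge. N2 is bonded to C9, which carries the formal negative charge. C9 also bears the vinyl carbon C10 and a phenyl ring with a chlorine on its ortho carbon. C10 bears one hydrogen and a double bond to C6. C6 bears two methyl groups, and the carbon of one of them is C3, which holds H3 and two further hydrogens. The chain C3, C6, C10, C9, N2, C8 has six atoms, with H3 on one end of it in the reactant and on the other end in the product. In the product, C8 bears the former H3 beside its methyl group and is doubly bonded to N2, and C3 is a methylene end. C10-C9 rises to a double bond, C3-C6 rises to a double bond, and C6-C10 drops to a single bond. The formal charges are gone, and the chain now holds three double bonds.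

Gas phase, electronic energies, barriers from the reactant at its lowest located minimum; the geometries come from B3LYP-D3(BJ)/def2-SVP. -0.8 kcal/mol: by so much this step's barrier moves from M06-2X/def2-TZVP, 16.4 kcal/mol, to ωB97M-V/def2-TZVP, 15.6 kcal/mol. In its class the 166 steps computed alike have a median move of -1.0 kcal/mol; eight of ten are found in the span from -1.5 kcal/mol to -0.7 kcal/mol: this step lies inside that span. The barrier at ωB97M-V/def2-TZVP of a next step computed alike is estimated by its barrier at M06-2X/def2-TZVP with the class's median added, give or take 0.5 kcal/mol: it held in eight of ten or more of these steps. Left as they are, this step's two barriers are 0.8 kcal/mol apart; the sum comes to 15.4 kcal/mol with the median, 0.2 kcal/mol away: within the allowance. This step is itself among the 166 steps counted.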